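`C[C:5]1=[CH:4]C[CH:7]=[CH:3]1.FC(F)[CH:6]=[O:2]`

Notes to self on the group at C5. Drawn with methyl, the reaction is `C[C:5]1=[CH:4]C[CH:7]=[CH:3]1.FC(F)[CH:6]=[O:2]>>C[C:5]1=[CH:3][C@@H:7]2C[C@H:4]1[O:2][C@H:6]2C(F)F`; the silyl diene is `C[Si](C)(C)[C:5]1=[CH:4]C[CH:7]=[CH:3]1`, and it meets the same aldehyde, `[O:2]=[CH:6]C(F)F`. C4 and C7 are the ends of the diene, C6 and O2 are the carbonyl atoms, and C7-C6 and C4-O2 are the two bonds that form. The varied group sits on C5, which gains no new bond and stands next to C4, the carbon that takes the oxygen. The difluoromethyl group on C6 stands in both members.

The forecaster reasoned that a methyl group on C5 would help the attack of the aldehyde in a muted way. It thought a trimethylsilyl group there would supply roughly as much electron density. The forecaster argued that the large, polarizable group would add attractive contact with the arriving aldehyde. It thought the silicon could also accept some electron density back. The forecaster concluded that the trimethylsilyl member would have the lower barrier. It guessed a figure for the gap too, with C5 as a spectator carbon of the diene.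

Here the level is ωB97M-V/def2-TZVP//B3LYP-D3(BJ)/def2-SVP in the gas phase, energies are told in electronic energy and a barrier is measured from the separated molecules, save where something else is named. Each member's transition state is the exo one; the endo paths are not compared here. First the direction: the blind forecast that the trimethylsilyl member would have the lower barrier holds: the barrier in electronic energy above the separated molecules at ωB97M-V/def2-TZVP//B3LYP-D3(BJ)/def2-SVP in the gas phase for the methyl member, 14.9 kcal/mol, is higher than that for the trimethylsilyl member, 13.7 kcal/mol. The blind forecast of 1.2 kcal/mol for the gap by which the trimethylsilyl member would lie below the other, both barriers taken in electronic energy above the separated molecules at ωB97M-V/def2-TZVP//B3LYP-D3(BJ)/def2-SVP in the gas phase, came out exactly right, which counts as a hit. Put as one number, the barrier in electronic energy above the separated molecules at ωB97M-V/def2-TZVP//B3LYP-D3(BJ)/def2-SVP in the gas phase of the trimethylsilyl member lies 1.2 kcal/mol below that of the methyl member.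

Now the transition states. The charges are IAO charges and the bond orders are of Wiberg's kind, in the IAO basis, at B3LYP-D3(BJ)/def2-SVP. The group stands beside C4. The bond to ask about next is C4-O2, set against C7-C6. C7-C6 is further along than C4-O2 at the transition state of the methyl member, and C7-C6 is further along than C4-O2 at the transition state of the trimethylsilyl member. The two members are about the same in the share of its change in bond order that C7-C6 has made, the share of its change in bond order that C4-O2 has made, the charge on C7, the charge on C6 and the charge on O2, all at the transition state. The transition state is central in both members.

That leaves the atom next to the group. The optimised structures have C4 with a charge of -0.01 e at the transition state of the methyl member and C4 with a charge of 0.01 e at the transition state of the trimethylsilyl member.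

Then the end of the step. The calculation has a reaction energy of -19.3 kcal/mol in electronic energy between the separate, relaxed molecules of the two sides at ωB97M-V/def2-TZVP//B3LYP-D3(BJ)/def2-SVP in the gas phase for the methyl member. The silyl product comes to a reaction energy of -20.3 kcal/mol in electronic energy between the separate, relaxed molecules of the two sides at ωB97M-V/def2-TZVP//B3LYP-D3(BJ)/def2-SVP in the gas phase for the trimethylsilyl member.

One more look at the pair of barriers: the barrier in electronic energy above the separated molecules at B3LYP-D3(BJ)/def2-SVP in the gas phase for the methyl member, 10.5 kcal/mol, is higher than that for the trimethylsilyl member, 9.0 kcal/mol.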